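The bonds to account for in `COC(=O)[C:6]1=[C:5](Cl)[CH2:8][C:3](=O)[O:4][CH2:1]1>>COC(=O)[C:6]([C:5](Cl)=[CH2:8])=[CH2:1].O=[C:3]=[O:4]` are C8-C3 and C1-O4: both break, and no new bond joins atoms that were apart. As drawn, from left to right, this step is a retro-hetero-Diels-Alder loss of carbon dioxide from a 3,6-dihydro-2-pyranone to a diene. The reactant `COC(=O)[C:6]1=[C:5](Cl)[CH2:8][C:3](=O)[O:4][CH2:1]1` is a six-membered ring, running C1, O4, C3, C8, C5, C6 and back to C1. O4 is its one ring oxygen, and C3 is a carbonyl carbon that bears an exocyclic oxygen as well. C1 and C8 are methylene carbons, C1 lying between O4 and C6, and C8 between C3 and C5. C5 carries the chlorine and C6 the methyl ester group, and these two carbons share the double bond of the ring. C3 leaves with both of its oxygens as carbon dioxide, `O=[C:3]=[O:4]`, in which O4-C3 rises to a double bond. The four ring carbons that stay behind make up the open chain of the diene `[CH2:8]=[C:5](Cl)[C:6](=[CH2:1])C(=O)OC`. In it, C8-C5 and C6-C1 each rise to a double bond, and C5-C6 drops to a single bond. C8 and C1 are the methylene ends of this diene, with C5 and C6 as its inner carbons. The barriers told here are electronic energies, all at B3LYP-D3(BJ)/def2-SVP; a barrier is counted from the reactant at its lowest located minimum; every structure stays as optimised in the gas phase; a solvent model changes the energy alone. For this step a barrier of 41.1 kcal/mol in the gas phase stands beside one of 40.6 kcal/mol in a conductor-like polarizable continuum model of toluene, and the shift is -0.5 kcal/mol. With 493 steps of this class counted, the same change of medium shifts the barrier by -1.2 kcal/mol in the median, and by -2.2 kcal/mol to -0.4 kcal/mol in eight of ten; this step, itself counted, lies within that span. Should a further step of the class come up, the barrier in the gas phase less 1.2 kcal/mol serves as the estimate of the one in the conductor-like model of toluene; that estimate has a margin of 1.0 kcal/mol, the farthest that the span runs from its median; what the margin covers is the shift's spread among the counted steps, not a model's error; with 1.0 kcal/mol of margin on 1.2 kcal/mol, eight cases of ten share the sign of the shift, while its size runs from -2.2 kcal/mol to -0.4 kcal/mol. For the step at hand, 41.1 kcal/mol less 1.2 kcal/mol gives 39.9 kcal/mol, while the conductor-like model of toluene gives 40.6 kcal/mol; the gap, 0.7 kcal/mol, lies inside the margin; without the 1.2 kcal/mol of the rule the gap is 0.5 kcal/mol, the smaller of the two: here the 1.2 kcal/mol takes the estimate further off.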